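`COC(=O)[CH2:7][C:4]1([Se@:6](C)=[O:9])CCC1`

Notes for later. Start with what sits where in the reactant. C4 is a carbon of a four-membered ring, and besides its two ring neighbours it carries two further atoms: the selenium Se6 and the carbon C7. Se6 bears a methyl group and the oxygen O9, drawn with a double bond to selenium. C7 is a methylene carbon, with H7 as one of its two hydrogens, and its remaining neighbour is the carbonyl carbon of a methyl ester. C4 itself carries no hydrogen.

The step as drawn: `COC(=O)[CH2:7][C:4]1([Se@:6](C)=[O:9])CCC1>>COC(=O)[CH:7]=[C:4]1CCC1.C[Se:6][OH:9]`.

The step drawn here, read from left to right, is a selenoxide syn elimination.

Reading the two sides against each other: H7 leaves C7 and ends up on O9, so H7-O9 forms and H7-C7 breaks. C4-Se6 breaks as well. C7-C4 rises to a double bond, which runs from the ring carbon out to C7, and Se6-O9 drops to a single bond. The four-membered ring stays intact and the ester stays on C7. Selenium goes off with its methyl group and with O9, now carrying the former H7, as a separate molecule.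

The drawing leaves two things open: where the top of the climb sits, and how the two bonds to H7 change relative to each other. So on to the path.

What follows is electronic energy at B3LYP-D3(BJ)/def2-SVP in the gas phase, with each barrier counted from the minimum at the reactant end of the path, wherever nothing else is named. Bond orders are Wiberg bond orders in the IAO basis.

Keep an eye on H7, on O9 and on C4-Se6. 25% of the way along the stretch of the path in which the bonds change, the electronic energy at B3LYP-D3(BJ)/def2-SVP in the gas phase lies 9.6 kcal/mol above the minimum at the reactant end of the path; H7-O9 measures 1.37 Å (bond order 0.31), H7-C7 measures 1.25 Å (0.57), C4-Se6 measures 2.30 Å (0.61).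

Where does the transition state lie? The transition state lies at 28% of the stretch of the path in which the bonds change.

The cost of reaching that saddle point, in the calculation, is a barrier of 10.4 kcal/mol in electronic energy above the minimum at the reactant end of the path at B3LYP-D3(BJ)/def2-SVP in the gas phase. Alongside it stands a barrier of 15.7 kcal/mol in electronic energy above the minimum at the reactant end of the path at ωB97M-V/def2-TZVP//B3LYP-D3(BJ)/def2-SVP in the gas phase.

Do H7-C7 and H7-O9 change together or one after the other? Along the path H7-C7 and H7-O9 change together.

Past the saddle point, the atoms to look at are the same: H7 between C7 and O9, and C4 with Se6. 73% of the way along the stretch of the path in which the bonds change, the electronic energy at B3LYP-D3(BJ)/def2-SVP in the gas phase lies 1.2 kcal/mol below the minimum at the reactant end of the path; H7-O9 measures 0.99 Å (bond order 0.79), H7-C7 measures 1.91 Å (0.08), C4-Se6 measures 2.68 Å (0.18).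

From the point at 73% of that stretch the energy has 9.3 kcal/mol yet to fall to the minimum at the product end of the path. The calculation gives a reaction energy of -10.5 kcal/mol in electronic energy between the minima at the two ends of the path at B3LYP-D3(BJ)/def2-SVP in the gas phase.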